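Can you walk me through this reaction, from the two starting molecules to the ring?

Gladly. We start at the reactant end of the path, with the two molecules as drawn: `C[N+:7](=[CH2:8])[CH2-:2].CCCC[C:9]#[CH:1]>>CCCC[C:9]1=[CH:1][CH2:8][N:7](C)[CH2:2]1`.

As drawn, from left to right, this step is a 1,3-dipolar cycloaddition of an azomethine ylide to an alkyne.

Take the ylide on its own, `C[N+:7](=[CH2:8])[CH2-:2]`. Its nitrogen, N7, carries a methyl group and a formal positive charge, and it stands between two carbons. C8 is joined to N7 by a double bond. C2 is joined to N7 by a single bond and bears the formal negative charge. Now the alkyne, `CCCC[C:9]#[CH:1]`. A triple bond links C9 to C1. C9 carries a straight butyl chain, and C1 carries a hydrogen.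

Reading the two sides of the arrow, two new bonds appear: C8-C1 forms at one end and C2-C9 at the other. These two bonds close a ring, and the drawn product, `CCCC[C:9]1=[CH:1][CH2:8][N:7](C)[CH2:2]1`, has five atoms in it: N7, C8, C1, C9 and C2. C8-N7 drops to a single bond. C1-C9 is drawn as a double bond in that ring, with the butyl chain still on C9 and the methyl group still on N7.

The drawing leaves the path itself open, so we now walk along it with the calculation. The setting, unless another is named: electronic energy, B3LYP-D3(BJ)/def2-SVP, the gas phase, with a barrier measured from the complex of the two partners. By bond order is meant the Wiberg bond order in the IAO basis, by charge the IAO charge.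

Look at the pairs of atoms that must join, C8 with C1 and C2 with C9. 2% into the stretch of the path in which the bonds change, the electronic energy at B3LYP-D3(BJ)/def2-SVP in the gas phase stands at 1.7 kcal/mol above the complex of the two partners; C8-C1 is 2.81 Å long (bond order 0.07), C2-C9 is 2.80 Å long (0.07).

Where does the transition state lie? 26% of the stretch of the path in which the bonds change lies before the transition state. How high is it? The climb comes out as a barrier of 3.1 kcal/mol in electronic energy above the complex of the two partners at B3LYP-D3(BJ)/def2-SVP in the gas phase. Beside it, the calculation gives a barrier of 4.4 kcal/mol in electronic energy above the complex of the two partners at ωB97M-V/def2-TZVP//B3LYP-D3(BJ)/def2-SVP in the gas phase.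

How far have the two forming bonds come there? At the transition state the two forming bonds stand, on average, at 18% of their change in bond order; under 40% counts as early and over 60% as late, so it is early; the per cent of the stretch measures something else, the place on the way. Now look again at C8-C1 and C2-C9, at the transition state itself. 26% into the stretch of the path in which the bonds change, the electronic energy at B3LYP-D3(BJ)/def2-SVP in the gas phase stands at 3.1 kcal/mol above the complex of the two partners; C8-C1 is 2.53 Å long (bond order 0.20), C2-C9 is 2.52 Å long (0.19). At 26% of that stretch the path is not yet at its end: the energy there lies 83.8 kcal/mol above the minimum at the product end of the path. The step has a reaction energy of -80.7 kcal/mol in electronic energy between the minima at the two ends of the path at B3LYP-D3(BJ)/def2-SVP in the gas phase.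

Do C8-C1 and C2-C9 change one after the other, or at the same time? Along the path C8-C1 and C2-C9 change together. Along the path the bonds change in one stage. And at what point of the stretch has each reached the middle of its change? C8-C1 has made half of its change by 50% of the stretch of the path in which the bonds change, and C2-C9 has made half of its change by 51% of that stretch.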